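In `C/[CH:7]=[N+:6](/C)[O-:1].C[C:2](C(F)(F)F)=[CH2:5]>>C[C@H:7]1[N:6](C)[O:1][C@@:2](C)(C(F)(F)F)[CH2:5]1`, C7 bears a methyl group and one hydrogen, N6 bears a second methyl group and a formal positive charge, and O1 bears a formal negative charge. On the alkene, C2 bears a methyl group and a trifluoromethyl group, while C5 is a methylene end. As drawn, from left to right, this step is a 1,3-dipolar cycloaddition of a nitrone to an alkene. C7-C5 and O1-C2 are the two new bonds, and they close a five-membered ring of C7, N6, O1, C2 and C5.

From the structures, the forecaster reasoned that the trifluoromethyl group pulls electron density from the alkene and lowers its empty orbital. That pull should make the barrier somewhat lower than for a plain alkene. The forecaster judged that building a fully substituted carbon at C2 costs energy on the way to the transition state. Balancing the two would give the barrier of a moderately activated nitrone addition. For the reaction energy, the forecaster reasoned that two pi bonds are traded for two new single bonds as a ring forms. The step should therefore release a clear amount of energy. The weak nitrogen-oxygen bond of the product should trim that release. The lost conjugation of the nitrone should trim it too. The two groups on C2 should trim it slightly further.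

The level is ωB97M-V/def2-TZVP//B3LYP-D3(BJ)/def2-SVP in the gas phase, the energies are given in electronic energy and a barrier is counted from the separated molecules, unless something else is named. The calculation gives a barrier of 14.6 kcal/mol in electronic energy above the separated molecules at ωB97M-V/def2-TZVP//B3LYP-D3(BJ)/def2-SVP in the gas phase. The blind forecast of 16.0 kcal/mol for the barrier in electronic energy above the separated molecules at ωB97M-V/def2-TZVP//B3LYP-D3(BJ)/def2-SVP in the gas phase was 1.4 kcal/mol too high, which counts as a hit.

Zero-point energy is the next term, and the saddle point then has a barrier of 16.2 kcal/mol in electronic energy with zero-point energy above the separated molecules at ωB97M-V/def2-TZVP//B3LYP-D3(BJ)/def2-SVP in the gas phase. Enthalpy comes next, with a barrier of 15.4 kcal/mol in enthalpy above the separated molecules at ωB97M-V/def2-TZVP//B3LYP-D3(BJ)/def2-SVP in the gas phase. Turning to free energy, the barrier, counted from the separated molecules, rises by 15.5 kcal/mol when free energy (harmonic, 1 atm) takes the place of electronic energy at B3LYP-D3(BJ)/def2-SVP in the gas phase. The saddle point then carries a barrier of 30.1 kcal/mol in free energy (harmonic, 1 atm) above the separated molecules at ωB97M-V/def2-TZVP//B3LYP-D3(BJ)/def2-SVP in the gas phase. The treatment of low modes after Grimme places each vibration's entropy between that of a harmonic oscillator and that of a free rotor, the closer to the rotor the softer the vibration, and it leaves zero-point energy and enthalpy harmonic. Treated this way, the saddle point has a barrier of 30.2 kcal/mol in free energy (low modes after Grimme, 1 atm) above the separated molecules at ωB97M-V/def2-TZVP//B3LYP-D3(BJ)/def2-SVP in the gas phase. A change of standard state gives a barrier of 28.2 kcal/mol in free energy (harmonic, 1 M) above the separated molecules at ωB97M-V/def2-TZVP//B3LYP-D3(BJ)/def2-SVP in the gas phase. With low modes after Grimme, the same change gives a barrier of 28.3 kcal/mol in free energy (low modes after Grimme, 1 M) above the separated molecules at ωB97M-V/def2-TZVP//B3LYP-D3(BJ)/def2-SVP in the gas phase.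

The path has a reaction energy of -22.1 kcal/mol in electronic energy between the minima at the two ends of the path at B3LYP-D3(BJ)/def2-SVP in the gas phase. It also has a reaction energy of -27.7 kcal/mol in electronic energy between the minima at the two ends of the path at ωB97M-V/def2-TZVP//B3LYP-D3(BJ)/def2-SVP in the gas phase. The step has a reaction energy of -35.3 kcal/mol in electronic energy between the separate, relaxed molecules of the two sides at ωB97M-V/def2-TZVP//B3LYP-D3(BJ)/def2-SVP in the gas phase. The blind forecast of -31.0 kcal/mol for the reaction energy in electronic energy between the separate, relaxed molecules of the two sides at ωB97M-V/def2-TZVP//B3LYP-D3(BJ)/def2-SVP in the gas phase was 4.3 kcal/mol too high.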